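Look at the nitrogen first. In the ethyl member, `CC[NH+:6](CC)[BH3-:9]`, nitrogen N6 carries two ethyl groups, the hydrogen H6 and the boron B9, and B9 carries H9 along with two other hydrogens. The partner is carbon dioxide, `O=[C:3]=[O:8]`, with its carbon C3 and its oxygen O8. Drawn as a reaction, the ethyl member is `CC[NH+:6](CC)[BH3-:9].O=[C:3]=[O:8]>>CC[N:6](CC)[BH2:9].O=[CH:3][OH:8]`. H6-O8 forms and H9-C3 forms, H6-N6 breaks and B9-H9 breaks, and C3-O8 drops to a single bond. All four members make these same changes.

Only the two groups on N6 differ from member to member. They sit on the atom that holds both H6 and B9. In the ethyl member and in the (methoxycarbonyl)methyl member, `[BH3-:9][NH+:6](CC(=O)OC)CC(=O)OC`, a methylene carbon is bonded to N6, and in the (methoxycarbonyl)methyl member that methylene also bears an ester group. In the cyclopropyl member, `[BH3-:9][NH+:6](C1CC1)C1CC1`, and the isopropyl member, `[BH3-:9][NH+:6](C(C)C)C(C)C`, the carbon on N6 bears two other carbons. Cyclopropyl closes those two carbons into a three-membered ring; isopropyl leaves them as two methyl groups.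

The forecaster reasoned that the hydrogen leaving boron would decide the ordering. It reasoned that electron release from the groups on nitrogen would make that hydrogen more hydridic. The forecaster judged that isopropyl would be the strongest donor and that its barrier would be the lowest. It thought that ethyl would donate slightly less and would come second. It thought that cyclopropyl would be a poorer donor than ethyl and would sit above it. The forecaster expected that the ester in (methoxycarbonyl)methyl would drain hydride character from the boron-hydrogen bond and would give the highest barrier of the set.

Barriers are counted from the separated molecules; unless something else is named they are given in electronic energy, in the gas phase, at ωB97M-V/def2-TZVP//B3LYP-D3(BJ)/def2-SVP. The blind forecast that the barriers would rise in the order the isopropyl member, the ethyl member, the cyclopropyl member and the (methoxycarbonyl)methyl member does not hold: in rising order of the barrier in electronic energy above the separated molecules at ωB97M-V/def2-TZVP//B3LYP-D3(BJ)/def2-SVP in the gas phase: the cyclopropyl member, 20.3 kcal/mol; the isopropyl member, 22.1 kcal/mol; the ethyl member, 23.7 kcal/mol; the (methoxycarbonyl)methyl member, 28.3 kcal/mol. The four members span a range of 8.0 kcal/mol between the lowest and the highest value of the barrier in electronic energy above the separated molecules at ωB97M-V/def2-TZVP//B3LYP-D3(BJ)/def2-SVP in the gas phase in the series.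

Now the reaction energies. In rising order of the reaction energy in electronic energy between the separate, relaxed molecules of the two sides at ωB97M-V/def2-TZVP//B3LYP-D3(BJ)/def2-SVP in the gas phase: the cyclopropyl member, -1.2 kcal/mol; the isopropyl member, 0.2 kcal/mol; the ethyl member, 1.3 kcal/mol, and the (methoxycarbonyl)methyl member, 1.7 kcal/mol, about the same. Does the reaction energy go along with the barrier here?

Among the four members, in every pair that differs in both, the lower barrier in electronic energy above the separated molecules at ωB97M-V/def2-TZVP//B3LYP-D3(BJ)/def2-SVP in the gas phase goes with the lower reaction energy between the separate, relaxed molecules of the two sides; in one further pair the barrier differs though the reaction energy does not.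

Next comes the transition state itself. Bond orders are Wiberg bond orders in the IAO basis and charges are IAO charges, at B3LYP-D3(BJ)/def2-SVP. The transition state is central in all four members.

Follow H9 from B9 to C3. On the boron side, in rising order of the length of B9-H9 at the transition state: the (methoxycarbonyl)methyl member, 1.46 Å; the cyclopropyl member, 1.56 Å, and the ethyl member, 1.57 Å, and the isopropyl member, 1.58 Å, about the same. On the carbon side, in rising order of the length of H9-C3 at the transition state: the isopropyl member, 1.22 Å, and the cyclopropyl member, 1.23 Å, and the ethyl member, 1.23 Å, about the same; the (methoxycarbonyl)methyl member, 1.27 Å. B9-H9 and H9-C3 are about equally far along at the transition state of the (methoxycarbonyl)methyl member, and at the transition state of the ethyl member, H9-C3 and B9-H9 are about equally far along. Likewise, at the transition state of the cyclopropyl member, B9-H9 and H9-C3 are about equally far along, and at the transition state of the isopropyl member, B9-H9 and H9-C3 are about equally far along.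

Now follow H6 from N6 to O8. The (methoxycarbonyl)methyl member has H6-N6 measuring 1.28 Å at the transition state of the (methoxycarbonyl)methyl member and H6-O8 measuring 1.23 Å. The ethyl member has H6-N6 measuring 1.25 Å at the transition state of the ethyl member and H6-O8 measuring 1.24 Å. H6-O8 and H6-N6 are about equally far along at the transition state of the ethyl member. At the transition state of the isopropyl member, H6-N6 is less advanced than H9-C3.

Then the charges on the heavy atoms. On boron, in rising order of the charge on B9 at the transition state: the (methoxycarbonyl)methyl member, -0.11 e; the isopropyl member, -0.08 e, and the cyclopropyl member, -0.07 e, and the ethyl member, -0.07 e, about the same. On the carbon of carbon dioxide, in rising order of the charge on C3 at the transition state: the cyclopropyl member, 0.49 e, and the ethyl member, 0.49 e, and the isopropyl member, 0.49 e, about the same; the (methoxycarbonyl)methyl member, 0.52 e. On its oxygen, in rising order of the charge on O8 at the transition state: the cyclopropyl member, -0.48 e, and the isopropyl member, -0.48 e, and the ethyl member, -0.47 e, about the same; the (methoxycarbonyl)methyl member, -0.43 e.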